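Problem. Consider the rearrangement `C/[C:1](=[CH:3]\N)[CH2:8][C:7](=O)O>>C[C@:1]1([C:7](=O)O)[C@H:3](N)[CH2:8]1`. How high is the barrier above the reactant, and what is the reaction energy? The answer is wanted in this convention. The energies are electronic energies at B3LYP-D3/TZVP in the gas phase, each side as the set optimised it: the energies and the saddle point come from the RGD1 data set, which assigned the saddle point to this reaction with a trained classifier and reports no path followed from it at a DFT level. Ours are the bond orders (Wiberg, IAO basis) and the IAO charges, at B3LYP-D3(BJ)/def2-SVP on the set's geometries.

Solution. What has to be known at the start is which bonds change, and the drawn structures tell that. In the reactant the carboxyl carbon C7 is bonded to the methylene carbon C8. In the product C7 is bonded to C1, and C1, C3 and C8 make a three-membered ring. So C7-C1 forms, C8-C3 forms, C8-C7 breaks, and C1-C3 drops to a single bond. The four reacting atoms form a ring of four at the transition state.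

What kind of saddle point would one picture? The forecaster reasoned that the amino group on C3 should push electron density toward C1, so that C1 would reach for the carboxyl carbon. It pictured C7 bridging C1 and C8, and it expected the ring closure of C8 onto C3 to be somewhat less developed than the migration. The forecaster judged that a neutral shift of a carbon group joined to closure of a small ring should be costly, and it expected the amino and carboxyl groups to soften that cost.

How does the geometry look? The calculation gives lengths of 2.44 Å for C8-C3 and 1.56 Å for C7-C1 and 1.57 Å for C8-C7 at the transition state. On the migrating contact: the forecast of 2.05 Å for C7-C1 was 0.49 Å too long. On the ring-closing contact: the forecast of 2.15 Å for C8-C3 was 0.29 Å too short. How much bonding is there? The bond order of C7-C1 at the transition state, 0.78, is larger than that of C8-C3, 0.15.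

How high is the climb? The calculation gives a barrier of 69.7 kcal/mol above the reactant. On this energy: the blind forecast of 52.0 kcal/mol for the barrier was 17.7 kcal/mol too low. What separates the two sides? The calculation gives a 9.2 kcal/mol reaction energy. For the back reaction it gives a reverse barrier of 60.5 kcal/mol above the product.

In short: a barrier of 69.7 kcal/mol above the reactant at B3LYP-D3/TZVP; a reaction energy of 9.2 kcal/mol at B3LYP-D3/TZVP.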